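Let us put the reaction on the board and read what is drawn: `FC(F)(F)C(F)(F)[CH:6]=[CH2:7].N#Cc1cccc([C:8](=[O:3])[O:2][OH:10])c1>>FC(F)(F)C(F)(F)[C@H:6]1[CH2:7][O:10]1.N#Cc1cccc([C:8]([OH:3])=[O:2])c1`. The alkene carbons are C6 and C7, and C7 is a bare methylene end. In this member C6 carries the pentafluoroethyl group. The other member starts from `[CH2:7]=[CH:6]OC(=O)OC` with the same peroxyacid, and there C6 carries the methoxycarbonyloxy group, attached through an oxygen. The one change sits directly on an atom that gains a bond. We can also read off the bonds at stake: C7-O10 and C6-O10 form, O10-O2 breaks, O10-H10 breaks and H10-O3 forms.

The forecaster reasoned that the rate would respond mainly to how electron rich the double bond would be. It expected the oxygen on C6 to give density to the double bond of the methoxycarbonyloxy alkene. The forecaster expected the five fluorines of the pentafluoroethyl group to pull density out of the double bond. It concluded that the methoxycarbonyloxy alkene would have the lower barrier, and it guessed a figure for the gap between the two.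

From here on, read every energy as electronic energy at ωB97M-V/def2-TZVP on geometries from B3LYP-D3(BJ)/def2-SVP in the gas phase unless the sentence names something else, and every barrier as measured from the separated molecules. The blind forecast that the methoxycarbonyloxy member would have the lower barrier holds: the barrier in electronic energy above the separated molecules at ωB97M-V/def2-TZVP//B3LYP-D3(BJ)/def2-SVP in the gas phase for the pentafluoroethyl member, 27.8 kcal/mol, is higher than that for the methoxycarbonyloxy member, 23.1 kcal/mol. On the size of the gap, the blind forecast of 5.0 kcal/mol for the gap by which the methoxycarbonyloxy member would lie below the other, both barriers taken in electronic energy above the separated molecules at ωB97M-V/def2-TZVP//B3LYP-D3(BJ)/def2-SVP in the gas phase, came out 0.3 kcal/mol too large, which counts as a hit. In the calculation, the barrier in electronic energy above the separated molecules at ωB97M-V/def2-TZVP//B3LYP-D3(BJ)/def2-SVP in the gas phase of the methoxycarbonyloxy member lies 4.7 kcal/mol below that of the pentafluoroethyl member.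

Now we go to the two transition states, and we fix our terms: by bond order is meant the Wiberg bond order in the IAO basis, by charge the IAO charge, at B3LYP-D3(BJ)/def2-SVP. The transition state is early in both members.

The group stands on C6. The bond to ask about next is C6-O10. Here C6-O10 at the transition state of the methoxycarbonyloxy member, 2.14 Å, is longer than that bond at the transition state of the pentafluoroethyl member, 1.99 Å. Inside the pentafluoroethyl member, C6-O10 at the transition state of the pentafluoroethyl member, 1.99 Å, is shorter than C7-O10, 2.03 Å, and C7-O10 and C6-O10 are about equally far along at the transition state of the pentafluoroethyl member. In the methoxycarbonyloxy member, C6-O10 at the transition state of the methoxycarbonyloxy member, 2.14 Å, is longer than C7-O10, 2.05 Å.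

Now the hydrogen, which has to pass from O10 to O3. Across the pair, H10-O3 at the transition state of the methoxycarbonyloxy member, 1.69 Å, is longer than that bond at the transition state of the pentafluoroethyl member, 1.53 Å, and O10-H10 at the transition state of the pentafluoroethyl member, 1.04 Å, is longer than that bond at the transition state of the methoxycarbonyloxy member, 1.00 Å. At the transition state of the pentafluoroethyl member, H10-O3 and O10-H10 are about equally far along, and H10-O3 and O10-H10 are about equally far along at the transition state of the methoxycarbonyloxy member. Set against the bond to C6, at the transition state of the pentafluoroethyl member, C6-O10 is further along than H10-O3, and at the transition state of the methoxycarbonyloxy member, C6-O10 is further along than H10-O3.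

Turning to O10-O2 and the atoms around it, the two members are about the same in the C7-O10 distance, the O10-O2 distance, the charge on O10, the charge on H10 and the charge on O2, all at the transition state. The step ends at an epoxide and the carboxylic acid `N#Cc1cccc(C(=O)O)c1`, and for that end the reaction energy in electronic energy between the separate, relaxed molecules of the two sides at ωB97M-V/def2-TZVP//B3LYP-D3(BJ)/def2-SVP in the gas phase for the pentafluoroethyl member, -49.1 kcal/mol, is higher than that for the methoxycarbonyloxy member, -52.1 kcal/mol.

We look at the charges on the reacting atoms. On C6, the atom with the group, the charge on C6 at the transition state of the methoxycarbonyloxy member, 0.16 e, is more positive than that at the transition state of the pentafluoroethyl member, -0.07 e. On O3, the oxygen that receives the hydrogen, the charge on O3 at the transition state of the pentafluoroethyl member, -0.50 e, is more positive than that at the transition state of the methoxycarbonyloxy member, -0.53 e. On C7, the methylene end, the charge on C7 at the transition state of the pentafluoroethyl member, -0.16 e, is more positive than that at the transition state of the methoxycarbonyloxy member, -0.22 e.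

Does the charge on C7 at the transition state go along with the barrier here?

In this pair the lower barrier in electronic energy above the separated molecules at ωB97M-V/def2-TZVP//B3LYP-D3(BJ)/def2-SVP in the gas phase goes with the more negative charge on C7 at the transition state.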